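The methoxy member is `C/[N+:5]([CH2-:1])=[CH:8]/[C:2](C)=[O:7].CO[C:9]#[CH:3]>>CO[C:9]1=[CH:3][C@H:8]([C:2](C)=[O:7])[N:5](C)[CH2:1]1`, and the 2-pyridyl member is `C/[N+:5]([CH2-:1])=[CH:8]/[C:2](C)=O.c1ccc([C:9]#[CH:3])nc1>>C[N:5]1[CH2:1][C:9](c2ccccn2)=[CH:3][C@@H:8]1[C:2](C)=O`. The pair shown is made of two reactions of a single class: from left to right as drawn, a 1,3-dipolar cycloaddition of an azomethine ylide to an alkyne each time.

The methoxy member and the 2-pyridyl member share one left-hand partner, the azomethine ylide `[CH2-:1]/[N+:5](C)=[CH:8]\[C:2](C)=[O:7]`. It has a methylene end C1 with a formal negative charge, a nitrogen N5 with a formal positive charge and a methyl group, and a carbon C8 that is double-bonded to N5 and carries an acetyl group through C2. The other left-hand partner is an alkyne with C9 triple-bonded to C3 and a hydrogen on C3: `[CH:3]#[C:9]OC` in the methoxy member, `[CH:3]#[C:9]c1ccccn1` in the 2-pyridyl member. The right-hand side of each reaction is a single molecule with a five-membered ring: `CO[C:9]1=[CH:3][C@H:8]([C:2](C)=[O:7])[N:5](C)[CH2:1]1` for the methoxy member, `C[C:2](=O)[C@H:8]1[CH:3]=[C:9](c2ccccn2)[CH2:1][N:5]1C` for the 2-pyridyl member. The ring runs through C1, N5, C8, C3 and C9. Two bonds form, C8-C3 and C1-C9, and no pair of bonded atoms is parted. C3-C9 drops to a double bond, the carbon-nitrogen double bond of the ylide is a single bond on the right, and C1 and N5 carry no formal charge there. The one group changed is the group on C9: a methoxy group, bound through its oxygen, in the methoxy member, and a 2-pyridyl group, bound through the ring carbon next to the pyridyl nitrogen, in the 2-pyridyl member. On each side of both reactions this group is directly on C9, an atom whose bonds change.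

Right-hand side less left-hand side, taken between the separate, relaxed molecules of the two sides: that is either member's reaction energy; the reaction energies compared are electronic ones, from the single level B3LYP-D3(BJ)/def2-SVP; structures are not part of the comparison: reactants and products are the gas-phase ones in both media; lower means more negative or less positive, and a lower member is named only where the two differ by more than 1.0 kcal/mol. In the gas phase the methoxy member shows a reaction energy of -78.8 kcal/mol, the 2-pyridyl member one of -72.6 kcal/mol; the difference comes to 6.2 kcal/mol, and the lower value belongs to the methoxy member. The methoxy member's reaction energy in a conductor-like polarizable continuum model of acetonitrile amounts to -72.8 kcal/mol, the 2-pyridyl member's to -66.1 kcal/mol: the methoxy member is lower in reaction energy by 6.7 kcal/mol. The 2-pyridyl member's reaction energy less the methoxy member's equals the energy of an exchange on paper, in which the 2-pyridyl member's reaction runs forwards and the methoxy member's backwards. From the gas phase to the conductor-like model of acetonitrile, +6.0 kcal/mol is the shift of the methoxy member's reaction energy and +6.5 kcal/mol that of the 2-pyridyl member's: the difference goes from +6.2 kcal/mol to +6.7 kcal/mol, a change of 0.5 kcal/mol. Within the class (545 counted pairs from 374 reactions), one reaction energy shifts by 4.2 kcal/mol and a pair's difference by 0.8 kcal/mol (median sizes); in eight pairs out of ten the difference changes by 1.5 kcal/mol at most; a lower member is named in the gas phase in 468 pairs; in the conductor-like model of acetonitrile that member stays lower in 444, gives way in none, and the call is too close in 24; this pair is part of that count. Given a further pair from this class, the difference in the gas phase is kept as the estimate in the conductor-like model of acetonitrile, with 1.5 kcal/mol either way covering eight cases out of ten; of the 468 ranked pairs the ranking survives in 444; single reaction energies are shifted at least twice as much, 4.2 kcal/mol against 0.8 kcal/mol in the median; agreement between the two settings is counted; the accuracy of the continuum model is a separate matter. Held against that rule, this pair's difference changes by 0.5 kcal/mol, within the rule's 1.5 kcal/mol; the methoxy member stays the lower member, in the gas phase and in the conductor-like model of acetonitrile.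

How often such an estimate holds was counted on some computed cases of the class; for further cases it may hold less often.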